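Could you walk me through what changes in this step, atom by atom, and what the two sides are?

Gladly, and we begin with the groups as drawn: on the left stand `C1CC1N=[C:5]=[N:7]C1CC1`, with a cyclopropyl ring on each nitrogen next to the central C5, and `C[C:6](=[O:8])[OH:4]`, with a methyl group on C6; on the right stands `C[C:6]([O:8]/[C:5](=N\C1CC1)[NH:7]C1CC1)=[O:4]`.

The step drawn here, read from left to right, is an addition of a carboxylic acid to a carbodiimide over a ring of six, giving the O-acylisourea.

The left side holds two molecules. In the carbodiimide, C5 is double-bonded to N7 and to the other nitrogen. In the carboxylic acid, C6 carries O8 as its doubly bonded oxygen and O4 as its hydroxyl oxygen, and O4 holds the acidic hydrogen H4.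

The right side holds one molecule, the O-acylisourea. Two bonds are new there: N7-H4 forms, and C5-O8 forms. One bond is gone: O4-H4 breaks.

Three further bonds differ between the drawings. N7-C5 drops to a single bond, and O8-C6 drops to a single bond as well. C6-O4 rises to a double bond. The two oxygens of the acid have traded places in the drawing: O8 is now the bridge between C6 and C5, and O4 is the carbonyl oxygen. N7 now carries the former H4 beside its cyclopropyl ring.

The two reaction energies told here are taken between the separate, relaxed molecules of the two sides, as the product side's energy less the reactant side's; the level is B3LYP-D3(BJ)/def2-SVP in the gas phase, for geometries and harmonic frequencies too; in this class two molecules become one.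

The electronic reaction energy of this step, -20.6 kcal/mol, becomes -18.0 kcal/mol with zero-point energy: the correction amounts to +2.6 kcal/mol.

Every vibration keeps some energy even at absolute zero, its zero-point energy; one molecule made from two has more vibrations than the two had together.

Whatever the class, over 22,029 computed steps in which two molecules become one, the largest with 28 non-hydrogen atoms, the corrections centre on a median of +4.5 kcal/mol, with four in five between +3.4 kcal/mol and +5.6 kcal/mol; without a class to go by, the estimate is the electronic reaction energy plus 4.5 kcal/mol, give or take 1.1 kcal/mol. That margin comes from the classes counted, most of them cycloadditions, and holds less often outside them.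

Among 49 counted steps of this class the median correction is +2.6 kcal/mol; +2.4 kcal/mol to +2.9 kcal/mol holds four in five; the step told here stands inside that range.

The finer rule puts the reaction energy with zero-point energy of a further step of the class at its electronic reaction energy plus 2.6 kcal/mol, margin 0.3 kcal/mol (how far that range reaches from its median); what the margin covers is the correction's spread, not the error of a reaction energy.

On this step, by the count of molecules alone, -20.6 kcal/mol plus 4.5 kcal/mol gives -16.1 kcal/mol, 1.9 kcal/mol from the computed -18.0 kcal/mol: outside the count's margin of 1.1 kcal/mol.

With the class's median, -20.6 kcal/mol plus 2.6 kcal/mol, the estimate for this step, -18.0 kcal/mol, meets the computed value to the tenth; on this step the class's rule is the closer of the two.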